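`C/[C:6](=[CH:1]/[C:2](C(F)(F)F)=[O:4])[O:8][C:7](=O)c1ccc(C#N)cc1`

O4-C7 has to form and O8-C7 has to break, and with these two changes the carbonyl carbon C7 of a para-cyanobenzoyl group passes from one oxygen to the other. The reactant is `C/[C:6](=[CH:1]/[C:2](C(F)(F)F)=[O:4])[O:8][C:7](=O)c1ccc(C#N)cc1`. Its backbone runs from a methyl group through C6, C1 and C2 to a trifluoromethyl group. C6 carries the methyl group and O8, and a double bond joins it to C1. C1 carries one hydrogen and links C6 to C2. C2 carries the trifluoromethyl group and is the carbonyl carbon of a ketone, with O4 as its carbonyl oxygen. O8 is the ester oxygen between C6 and C7. C7 carries its own carbonyl oxygen and the aromatic ring, and the cyano group stands para to C7 on that ring. Read from O4, the atoms that take part form the chain O4, C2, C1, C6, O8, with C7 attached at its O8 end. The product is `C[C:6](/[CH:1]=[C:2](/C(F)(F)F)[O:4][C:7](=O)c1ccc(C#N)cc1)=[O:8]`, an isomer of the reactant. Along the chain, C2-C1 rises to a double bond, C6-O8 rises to a double bond, O4-C2 drops to a single bond, and C1-C6 drops to a single bond. In the product, C6 is the carbonyl carbon of an acetyl group: it keeps the methyl group and has O8 as its carbonyl oxygen. C1 keeps its hydrogen and links the acetyl group to C2. C2 keeps the trifluoromethyl group and now bears O4 as the ester oxygen. The para-cyanobenzoyl group thus stands on the oxygen of the carbon with the trifluoromethyl group, whereas in the reactant it stood on the oxygen of the carbon with the methyl group. The cyano group stays para to C7 on the aromatic ring.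

35 reactions that we have computed ourselves make up a card of this reaction's class: each, as drawn, a 1,5-shift of an acyl group between the two oxygens of an enol ester of a 1,3-dicarbonyl compound, each with a path that joins its two ends; all of them start from an enol formate, acetate or other ester formed at the acetyl group of a 1,3-diketone, or an enol acetate formed at the formyl group of a 3-oxoaldehyde, and have 14 to 23 non-hydrogen atoms in all; the same holds of this reaction, which is not one of them. A barrier counts from the minimum at the reactant end of the path; all energies are electronic, at ωB97M-V/def2-TZVP//B3LYP-D3(BJ)/def2-SVP in the gas phase. On the card the middle eight tenths of the barriers run from 12.4 kcal/mol to 16.6 kcal/mol, around a median of 14.5 kcal/mol: that median is the estimate for this reaction. With each member left out in turn, the median of the others misses its barrier by 1.1 kcal/mol on the mean and comes within two kcal/mol for 77% of them. This reaction's calculated barrier is 17.6 kcal/mol. Against the card's middle eight tenths this barrier lies over the span's upper end. The estimate came out 3.1 kcal/mol too low, a miss larger than the card's mean error of 1.1 kcal/mol. At the saddle point, O4-C7: between 1.67 Å and 1.78 Å in eight of ten of the card's reactions, 1.75 Å in their median, which is the estimate, 1.77 Å in the calculation, 0.02 Å apart; O8-C7: between 1.68 Å and 1.80 Å in eight of ten of the card's reactions, 1.76 Å in their median, which is the estimate, 1.77 Å in the calculation, 0.01 Å apart. By how far its bonds have changed, this is a central transition state.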